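Look at what sits around the reacting atoms in this drawing: `[BH3-:4][NH3+:7].Clc1ccccc1[C:9](C1CC1)=[O:2]>>[BH2:4][NH2:7].Clc1ccccc1[C@@H:9](C1CC1)[OH:2]`. The step drawn here, read from left to right, is a transfer of two hydrogens from an amine borane to a carbonyl group. On the left, `[BH3-:4][NH3+:7]` is the amine borane: B4 and N7 are joined by a single bond, the drawing puts a formal minus charge on B4 and a formal plus charge on N7, and each of the two carries three hydrogens. Of those six hydrogens, two are named here after the atoms they start on: H4 on B4 and H7 on N7. The other partner, `[O:2]=[C:9](c1ccccc1Cl)C1CC1`, is an aryl cyclopropyl ketone. Its carbonyl carbon C9 is double-bonded to O2 and has two carbon groups on it. One is a cyclopropyl group, a three-membered ring. The other is a benzene ring with a chlorine on the ring carbon next to the one that holds C9. O2 is bonded to C9 alone, and C9 has no hydrogen.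

Four bonds to hydrogen change. B4-H4 breaks and H4-C9 forms, so H4 passes from boron to the carbonyl carbon. H7-N7 breaks and H7-O2 forms, so H7 passes from nitrogen to the carbonyl oxygen. C9-O2 drops to a single bond. The cyclopropyl ring and the chlorine-bearing ring are drawn unchanged on both sides.

On the right stands `[OH:2][C@@H:9](c1ccccc1Cl)C1CC1`, where C9 now bears the former H4 and a hydroxyl group beside its two carbon groups, a stereocentre drawn in one configuration. `[BH2:4][NH2:7]` is what remains of the amine borane: B4 and N7 each have two hydrogens, and the formal charges are gone.

The geometries come from B3LYP-D3(BJ)/def2-SVP; the barriers, electronic energies in the gas phase, count from the complex of the two partners. From the separated molecules this step's barrier at B3LYP-D3(BJ)/def2-SVP reads 0.2 kcal/mol; they first bind to a complex 12.7 kcal/mol below them, and from that complex the barriers here are counted. Keep basis-set superposition in mind: with a double-zeta basis, partners that sit close use each other's basis functions, so the complex and the saddle point both come out a few kcal/mol too low relative to the separated molecules. From B3LYP-D3(BJ)/def2-SVP to B3LYP-D3(BJ)/def2-TZVP this step's barrier goes from 12.9 kcal/mol to 15.3 kcal/mol: by +2.4 kcal/mol. Eight of ten of the 155 steps of its class computed alike show a move between +0.7 kcal/mol and +1.9 kcal/mol, with a median of +1.4 kcal/mol: this step lies over the upper end of that span. The barrier at B3LYP-D3(BJ)/def2-SVP with the class's median added came within 0.7 kcal/mol of the barrier at B3LYP-D3(BJ)/def2-TZVP in eight of ten or more of these steps: allow for as much on a next step of the class. On this step itself 12.9 kcal/mol with the median added gives 14.3 kcal/mol, 1.0 kcal/mol from the 15.3 kcal/mol at B3LYP-D3(BJ)/def2-TZVP: outside that allowance; with nothing added the two barriers lie 2.4 kcal/mol apart; this step is one of the 155 steps counted.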